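`C[C:9]1=[CH:5][C@H:3]2[O:10][C:7](=O)[C@:1]1(C(F)(F)F)[CH:4]=[CH:6]2>>O=[C:7]=[O:10].C[c:9]1[c:1](C(F)(F)F)[cH:4][cH:6][cH:3][cH:5]1`

`CO[C@@:1]12[CH:4]=[CH:6][C@@H:3]([O:10][C:7]1=O)[CH:5]=[C:9]2C>>CO[c:1]1[cH:4][cH:6][cH:3][cH:5][c:9]1C.O=[C:7]=[O:10]`

The two reactions drawn here belong to one class: read from left to right, each is a retro-Diels-Alder loss of carbon dioxide from the bicyclic adduct of a 2-pyrone and an alkyne.

One change separates the two structures: the group on C1. The trifluoromethyl member has a trifluoromethyl group there, bound through its carbon; the methoxy member has a methoxy group, bound through its oxygen. The rest of the drawing is common to both. Each reactant is a bicyclic frame with bridgeheads C1 and C3, linked by three bridges of two atoms each: C4 and C6, joined by a double bond; C5 and C9, joined by a double bond, with a methyl group on C9; and the carbonyl carbon C7 with the ring oxygen O10. In both reactions, C1-C7 breaks and C3-O10 breaks, and no new bond joins atoms that were apart. O10-C7 rises to a double bond, so C7 leaves with both its oxygens as carbon dioxide. The changed group stands directly on C1, a bridgehead and one end of the breaking C1-C7 bond. C3, the other bridgehead, carries a hydrogen. The second product has C1, C4, C6, C3, C5 and C9 in a benzene ring, with the changed group on C1 and the methyl group on C9, neighbouring ring atoms.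

Both members' barriers are counted from the reactant at its lowest located minimum; all barriers here come from one level, B3LYP-D3(BJ)/def2-SVP, in the gas phase; one set of geometries, from B3LYP-D3(BJ)/def2-SVP, serves both kinds of energy, and the harmonic frequencies come from there too; a gap is called only where it is larger than 1.0 kcal/mol; a free energy here means 298.15 K and an ideal gas at 1 atm for every molecule.

In electronic energy one finds a barrier of 14.2 kcal/mol for the trifluoromethyl member and of 11.8 kcal/mol for the methoxy member: the two lie 2.4 kcal/mol apart, and the methoxy member has the lower barrier.

The trifluoromethyl member's barrier stands at 12.3 kcal/mol and the methoxy member's at 10.8 kcal/mol in free energy: the two lie 1.5 kcal/mol apart, and the methoxy member has the lower barrier.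

With the change of the kind of energy the trifluoromethyl member's barrier moves by -1.9 kcal/mol and the methoxy member's by -1.0 kcal/mol: the gap (the methoxy member's barrier less the trifluoromethyl member's) goes from -2.4 kcal/mol to -1.5 kcal/mol and so moves by 0.9 kcal/mol.

Across 329 counted pairs of 247 reactions in this class, a single barrier moves by a median of 1.9 kcal/mol, the gap of a pair by a median of 0.2 kcal/mol, signs left aside; eight of ten gaps stay within 0.4 kcal/mol; of the 129 pairs whose gap is called in electronic energy, the order in free energy is the same in 103, the reverse in none and too close to call in 26; this pair is among those counted.

Should a further pair of this class come up, the gap in free energy is usually found within 0.4 kcal/mol of the gap in electronic energy; a single barrier is another matter: its median move, 1.9 kcal/mol, is at least twice the gap's, 0.2 kcal/mol; how true the harmonic treatment is lies outside these numbers.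

The gap of this pair moves by 0.9 kcal/mol, which lies beyond the 0.4 kcal/mol that covers eight cases of ten; the pair's order holds: the methoxy member has the lower barrier in electronic energy and in free energy.

How often such an estimate holds was counted on some computed cases of the class; for further cases it may hold less often.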